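Start at the reactant end of the path, with the two molecules as a chemist draws them: `C[N-:7][N+:2]#[C:1]c1cc(F)cc(F)c1` and `CS(=O)(=O)[C:8]#[N:5]`. The left-hand molecule holds a chain of three atoms, N7, N2 and C1. N7 carries a methyl group and the formal negative charge. N2, in the middle, carries the formal positive charge. C1 is tied to N2 by a triple bond and carries a benzene ring with two fluorines on it. In the right-hand molecule, C8 is tied to N5 by a triple bond, and C8 also carries the sulfonyl group with its methyl.

The reaction as drawn is `C[N-:7][N+:2]#[C:1]c1cc(F)cc(F)c1.CS(=O)(=O)[C:8]#[N:5]>>CS(=O)(=O)[c:8]1[n:7](C)[n:2][c:1](-c2cc(F)cc(F)c2)[n:5]1`. On the right of the arrow stands `C[n:7]1[n:2][c:1](-c2cc(F)cc(F)c2)[n:5][c:8]1S(C)(=O)=O`, which has a five-membered ring of three nitrogens and two carbons. Reading the labels round that ring, N2 sits between N7 and C1, and N5 sits between C1 and C8. N7 keeps its methyl group, C8 keeps the sulfonyl group, and C1 keeps the fluorinated benzene ring. Two bonds form, C1-N5 and N7-C8, and each joins a carbon to a nitrogen. C1-N2 and N5-C8, both drawn triple on the left of the arrow, stand inside the ring on the right.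

As drawn, from left to right, this step is a 1,3-dipolar cycloaddition of a nitrile imine to a cyano group.

Anyone planning this step wants numbers for it. For all the energies that come next, here the level is B3LYP-D3(BJ)/def2-SVP in the gas phase, energies are told in electronic energy and a barrier is measured from the complex of the two partners, save where something else is named. For the bonds, charges are IAO charges and bond orders are Wiberg bond orders in the IAO basis.

Taking the atom pairs C1 with N5 and N7 with C8 in the calculation, the point at 1% of the stretch of the path in which the bonds change has an electronic energy at B3LYP-D3(BJ)/def2-SVP in the gas phase of 1.9 kcal/mol above the complex of the two partners, with 2.70 Å for C1-N5 (bond order 0.06), 2.35 Å for N7-C8 (0.13).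

Where does the transition state lie? The transition state lies at 25% of the stretch of the path in which the bonds change.

How high is it? The calculation gives a barrier that comes to 2.9 kcal/mol in electronic energy above the complex of the two partners at B3LYP-D3(BJ)/def2-SVP in the gas phase. Right beside it stands a barrier that comes to 3.8 kcal/mol in electronic energy above the complex of the two partners at ωB97M-V/def2-TZVP//B3LYP-D3(BJ)/def2-SVP in the gas phase.

How far have the two forming bonds come there? The two forming bonds have made 14% of their change in bond order at the transition state, on average: by that measure (under 40% early, over 60% late) it is early; where it lies on the way, in per cent of the stretch, is another measure.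

The path has a single stage.

Now look again at the atoms of the new ring. Back on the same pairs, C1 with N5 and N7 with C8, the point at 50% of the stretch of the path in which the bonds change has an electronic energy at B3LYP-D3(BJ)/def2-SVP in the gas phase of 2.3 kcal/mol below the complex of the two partners, with 2.20 Å for C1-N5 (bond order 0.40), 1.84 Å for N7-C8 (0.57).

At 50% of that stretch the path is not yet at its end: the energy there lies 85.5 kcal/mol above the minimum at the product end of the path. The step has a reaction energy of -87.8 kcal/mol in electronic energy between the minima at the two ends of the path at B3LYP-D3(BJ)/def2-SVP in the gas phase.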